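`C/[CH:7]=[CH:1]\[C:4](C)=[C:6](\C)O`

The ring in which the bonds change has four atoms: C7, C1, C4 and C6, all of them carbon. The reaction as drawn is `C/[CH:7]=[CH:1]\[C:4](C)=[C:6](\C)O>>C[C@@H:7]1[CH:1]=[C:4](C)[C@@:6]1(C)O`. On the left these four carbons make an open chain: C1-C7 and C6-C4 are double bonds, and C4-C1 is the single bond between them. Methyl groups are attached to C7, C4 and C6. C6 also bears the hydroxyl group, while C7 and C1 each carry one hydrogen. On the right the two ends of that chain are joined, giving a four-membered ring with a single double bond in it. C6-C7 forms. C6-C4 drops to a single bond, C1-C7 drops to a single bond, and C4-C1 rises to a double bond. One new bond forms and none breaks. In the product C6 and C7 are neighbouring stereocentres, each drawn with a defined configuration.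

As someone who makes molecules, I want three things from the calculation: how high the climb is, where on the path the transition state stands, and how the two ends of the path compare. The level is B3LYP-D3(BJ)/def2-SVP in the gas phase and the energies are given in electronic energy, unless something else is named; a barrier is counted from the minimum at the reactant end of the path. Throughout, by bond order is meant the Wiberg bond order in the IAO basis. The path has a single stage.

The atoms to watch are C6 and C7, the two ends of the chain. At 4% of the stretch of the path in which the bonds change the electronic energy at B3LYP-D3(BJ)/def2-SVP in the gas phase is 34.2 kcal/mol above the minimum at the reactant end of the path, with C6-C7 at 2.69 Å (bond order 0.11).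

Where does the transition state lie? The transition state comes at 52% of the stretch of the path in which the bonds change, and judged by how far the bond changes have come, the transition state is central. Where on the path is C6-C7 half changed? C6-C7 is half changed at 52% of the stretch of the path in which the bonds change.

How high is the climb to that transition state? The climb comes out as a barrier of 54.0 kcal/mol in electronic energy above the minimum at the reactant end of the path at B3LYP-D3(BJ)/def2-SVP in the gas phase. Beside it stands a barrier of 55.7 kcal/mol in electronic energy above the minimum at the reactant end of the path at ωB97M-V/def2-TZVP//B3LYP-D3(BJ)/def2-SVP in the gas phase.

Now back to C6-C7, the bond that closes the ring. At 73% of the stretch of the path in which the bonds change the electronic energy at B3LYP-D3(BJ)/def2-SVP in the gas phase is 47.5 kcal/mol above the minimum at the reactant end of the path, with C6-C7 at 2.04 Å (bond order 0.72). The point at 73% of that stretch is not the path's end: its energy stands 34.9 kcal/mol above the minimum at the product end of the path. The calculation gives a 12.6 kcal/mol reaction energy in electronic energy between the minima at the two ends of the path at B3LYP-D3(BJ)/def2-SVP in the gas phase.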